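`N#C[C:8]1=[C:1](C#N)[C@@H:5]2[CH2:7][CH2:2][C@H:9]1[CH:4]=[C:6]2c1cccnc1`

Cyano groups sit on C1 and C8, the two carbons of a double bond, and a pyridine ring sits on C6, one carbon of a second double bond, in the step drawn here: `N#C[C:8]1=[C:1](C#N)[C@@H:5]2[CH2:7][CH2:2][C@H:9]1[CH:4]=[C:6]2c1cccnc1>>N#C[c:8]1[c:1](C#N)[cH:5][c:6](-c2cccnc2)[cH:4][cH:9]1.[CH2:7]=[CH2:2]`. The step drawn here, read from left to right, is a retro-Diels-Alder loss of an alkene from a bicyclooctadiene to an arene.

The reactant is a bicyclic diene with C5 and C9 as its two bridgeheads, each bearing one hydrogen. Three two-carbon bridges join these bridgeheads. In the first, C1 is bonded to C5 and C8 to C9. In the second, C6 is bonded to C5 and C4 to C9, and C4 bears one hydrogen. The pyridine ring is attached to C6 through its carbon next but one to the ring nitrogen. The third bridge is saturated: the methylene carbon C7 is bonded to C5, and the methylene carbon C2 is bonded to C9. Two bonds break, C5-C7 and C9-C2. The two methylene carbons leave as ethene, and C2-C7 rises to a double bond. The other product has a benzene ring of six carbons, which run in the order C8, C1, C5, C6, C4, C9. C1-C8 and C4-C6, drawn as double bonds in the reactant, become bonds of this benzene ring. C5-C1, C5-C6, C8-C9 and C9-C4, drawn as single bonds in the reactant, become bonds of the same ring. In the product, C5, C4 and C9 each bear one hydrogen.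

Nothing was optimised in a solvent model: the gas-phase geometries are kept, and the energy in such a model is computed on them as they are; every barrier is taken from the reactant at its lowest located minimum; one level serves throughout, B3LYP-D3(BJ)/def2-SVP, and the energies are electronic. This step's barrier is 30.9 kcal/mol in the gas phase and 29.9 kcal/mol in a conductor-like polarizable continuum model of acetonitrile: the change of medium shifts the barrier by -1.0 kcal/mol. Among the steps counted for the class, 158 in all, the median shift of the barrier is -0.7 kcal/mol; eight of ten lie between -1.2 kcal/mol and -0.1 kcal/mol; this step, itself counted, lies within that span. For a further step that belongs to this class, to get the barrier in the conductor-like model of acetonitrile, take 0.7 kcal/mol off the one in the gas phase, plus or minus 0.6 kcal/mol (so far does the span reach from its median); the margin is on the shift alone, not on how true the continuum model is; more than half of the median shift is margin here (0.6 kcal/mol of 0.7 kcal/mol): the direction carries to a further step, the size much less so. On the present step 30.9 kcal/mol less 0.7 kcal/mol comes out at 30.2 kcal/mol, while the conductor-like model of acetonitrile gives 29.9 kcal/mol; the two lie 0.3 kcal/mol apart, inside the margin; had nothing been taken off, 1.0 kcal/mol would lie between the two.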